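`C[C:5]1=[CH:3][CH:6]=[CH:7]C1.C[CH:4]=[O:9]>>C[C@@:5]12C[C@@H:7]([CH:6]=[CH:3]1)[O:9][C@H:4]2C`

`COC(=O)[C:5]1=[CH:3][CH:6]=[CH:7]C1.C[CH:4]=[O:9]>>COC(=O)[C@:5]12C[C@H:7]([CH:6]=[CH:3]1)[O:9][C@@H:4]2C`

One class holds both reactions shown: taken from left to right as drawn, either one is a hetero-Diels-Alder reaction of a diene with a heterodienophile.

One group is all that changes between the two reactions: the methyl member has a methyl group on C5 of the diene, and the methoxycarbonyl member has a methoxycarbonyl group on that same carbon. On the left-hand side of each reaction stand two separate molecules: the five-membered ring diene, with its double bonds C5-C3 and C6-C7, and acetaldehyde, with its carbonyl bond C4-O9. On the right-hand side of each stands one bridged ring molecule with C5 and C7 as its bridgeheads, linked through a methylene carbon, through C3 and C6, and through C4 and O9. The right-hand side has two bonds that the left-hand side lacks: C5-C4, between a ring carbon and the aldehyde carbon, and C7-O9, between a ring carbon and the aldehyde oxygen. C5-C3 drops to a single bond, as do C6-C7 and C4-O9. C3-C6 rises to a double bond. The changed group sits directly on C5, an atom whose bonds change, on both sides of each reaction. In the methoxycarbonyl member, the group's carbonyl carbon is the atom bonded to C5.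

A difference of 1.0 kcal/mol or less is too close to call; above that, the lower reaction energy is the more negative or less positive one; only the kind of energy changes; level and medium stay B3LYP-D3(BJ)/def2-SVP and the gas phase; neither kind of energy has structures of its own: structures and harmonic frequencies are those of B3LYP-D3(BJ)/def2-SVP; either member's reaction energy is a difference between the separate, relaxed molecules of the two sides: right-hand side less left-hand side; each free energy is that of ideal gases at 1 atm and 298.15 K; both reactions join two molecules into one; the entropy lost with the free motion of two molecules enters only the free energy, with a plus sign.

The reaction energies in electronic energy are -8.1 kcal/mol (the methyl member) and -4.7 kcal/mol (the methoxycarbonyl member); the methyl member's reaction energy is the lower of the two, by 3.4 kcal/mol.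

In free energy, 11.2 kcal/mol is computed as the reaction energy of the methyl member, 13.8 kcal/mol as that of the methoxycarbonyl member; the two differ by 2.6 kcal/mol, with the methyl member the lower.

The difference, the methoxycarbonyl member's reaction energy less the methyl member's, is what a formal exchange would cost or give: the methoxycarbonyl member's reaction forwards together with the methyl member's backwards.

The step from electronic energy to free energy changes the reaction energy of the methyl member by +19.3 kcal/mol and that of the methoxycarbonyl member by +18.5 kcal/mol: the difference goes from +3.4 kcal/mol to +2.6 kcal/mol, a change of 0.8 kcal/mol.

For this class the count runs over 479 pairs, which draw on 470 reactions: a reaction energy shifts by 18.9 kcal/mol in the median, a difference by 0.3 kcal/mol (sizes only); eight in ten differences change by 0.7 kcal/mol at most; of 337 pairs with a lower member in electronic energy, that member is still the lower in free energy in 317, the other one in none, and the call is too close in 20; this pair was itself counted.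

On a further pair from this class, carry the difference in electronic energy over unchanged; eight times out of ten the difference in free energy lies within 0.7 kcal/mol of that; in 317 of the 337 ranked pairs the lower member stays the same; single reaction energies are shifted at least twice as much, 18.9 kcal/mol against 0.3 kcal/mol in the median; the 0.7 kcal/mol reflects how the differences scatter, not how accurate the harmonic treatment is.

Carried over unchanged, this pair's difference would be off by 0.8 kcal/mol, outside the 0.7 kcal/mol allowed; in electronic energy as in free energy, the lower reaction energy belongs to the methyl member.

How often such an estimate holds was counted on some computed cases of the class; for further cases it may hold less often.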